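Take this step: `c1ccc([C:1]#[N+:4][N-:3][C:6](c2cccnc2)=[O:2])cc1>>c1ccc(-[c:1]2[o:2][c:6](-c3cccnc3)[n:3][n:4]2)cc1`. Which bonds have to be made and which broken? C1-O2 has to be made, and it is the one new bond between the labelled atoms. C6-O2 drops to a single bond, N3-C6 rises to a double bond, and C1-N4 drops from a triple bond to a double bond. The step drawn here, read from left to right, is a ring closure of an N-acyl nitrile imine to a 1,3,4-oxadiazole.

Now read the reactant with me, atom by atom. Start at the phenyl ring, which stands on C1. The only other neighbour of C1 is N4, and you see a triple bond between these two atoms. N4 bears the formal positive charge. Its second neighbour is N3, and N3 bears the formal negative charge. N3 is bonded to C6, the carbon of the carbonyl group, and the oxygen of that group is O2. C6 also carries a pyridine ring, joined through a ring carbon that has one further carbon between it and the ring nitrogen. So you have an open chain of five atoms, C1, N4, N3, C6 and O2, with the phenyl ring on C1 and the pyridine ring on C6.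

Where do the ends of that chain meet? O2 bonds to C1, and the chain becomes a ring. What leaves the molecule? Nothing does: reactant and product hold the same atoms. And what breaks? Among the bonds as drawn, none is lost outright. C1-N4, N3-C6 and C6-O2 change their order. The two formal charges of the reactant are gone from the drawing of the product.

Now look at the product, `c1ccc(-[c:1]2[n:4][n:3][c:6](-c3cccnc3)[o:2]2)cc1`. Its central ring has five atoms: one oxygen, two nitrogens and two carbons. Walk round that ring and you meet O2, C1, N4, N3 and C6, and then O2 again. The phenyl ring still stands on C1, and the pyridine ring still stands on C6. O2 now has C1 and C6 as its neighbours, and N3 and N4 remain bonded to each other.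

Counted from the minimum at the reactant end of the path, the energies are electronic, at B3LYP-D3(BJ)/def2-SVP in the gas phase; how far a bond has come is measured by the share made of its change in Wiberg bond order from end to end of the path. The barrier comes to 6.4 kcal/mol, the reaction energy to -31.7 kcal/mol. At the saddle point C1-O2 measures 2.31 Å (bond order 0.21). At the saddle point the forming bond has come 16% of its way; its class, 44 steps computed alike, has a median of 16%, with eight of ten from 16% to 17%: this step lies at the lower edge of that span, within a point of its end. These steps split at their median reaction energy, -31.9 kcal/mol: the more downhill half has its saddle points at a median of 16%, the other half at 17%: within a point of each other: in this class the two halves do not part; this step is of the less downhill half. Three classes, computed alike and ordered by their median reaction energies, each with that median and, behind it, the median of how far the bonds have come at its saddle points: this step's class, 44 steps: -31.9 kcal/mol, 16%; a Claisen-type [3,3]-sigmatropic rearrangement of an allyl vinyl or allyl aryl ether, sulfide or amine, 2,118 steps: -16.3 kcal/mol, 44%; a 1,3-borotropic shift of an allylboron compound, 52 steps: +5.4 kcal/mol, 54%. In this step's class the bonds have come within one point of the class's median in eight of ten or more of the steps: so much to allow for on a next step of the class. This step's reaction energy is better taken from ωB97M-V/def2-TZVP, which on the same geometries gives -40.1 kcal/mol. At ωB97M-V/def2-TZVP the median reaction energy for this step's class would be about -41 kcal/mol in place of -31.9 kcal/mol.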